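Two reactions, and I want each one clear in my head. The first reaction is `N[O:9][C:1](N)=O.N=[C:11]=[O:5]>>[H]/N=[C:11](/[O:5][C:1](N)=O)[O:9]N` and the second reaction is `C[C:3](=[O:6])/[C:2](O)=[C:10](/C)N>>C[C:3]1=[C:2](O)[C:10](C)(N)[O:6]1`. I take them in turn.

I start with the first reaction. Two molecules go in. One is `N[O:9][C:1](N)=O`. I read it from the left. An amino group sits on O9. O9 is bonded to C1. C1 is a carbonyl carbon, with a doubly bonded oxygen and an amino group of its own. The other molecule is `N=[C:11]=[O:5]`, isocyanic acid. It is a chain of three heavy atoms. C11 stands in the middle, doubly bonded to a nitrogen on one side and to O5 on the other. The nitrogen carries one hydrogen.

Now the product, `[H]/N=[C:11](/[O:5][C:1](N)=O)[O:9]N`. C11 is the hub. It keeps its double bond to the nitrogen. It now holds O9, and O9 still has its amino group. It also holds O5. O5 in turn holds C1, and C1 still has its carbonyl oxygen and its amino group. I go bond by bond. O9-C11 forms. C1-O5 forms. C1-O9 breaks. C11-O5 drops to a single bond. Two bonds form and one breaks. In plain words, the carbon-oxygen double bond of isocyanic acid has slipped in between C1 and O9. The carbamoyl group has moved from one oxygen to the other. At the transition state the reacting atoms C1, O9, C11 and O5 form a ring of four. What is new at the end is a carbon with two singly bonded oxygens and an imine nitrogen. I call it the insertion. How high is the barrier to the insertion?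

All barriers here stand at ωB97M-V/def2-TZVP on geometries from B3LYP-D3(BJ)/def2-SVP in the gas phase; the first reaction's barriers are counted from the separated molecules, the second's from the minimum at the reactant end of the path. Temperature 298.15 K; zero-point and thermal terms from a frequency calculation at B3LYP-D3(BJ)/def2-SVP. For the first reaction, in kcal/mol: 47.5 in electronic energy, 49.6 with zero-point energy, 48.1 as an enthalpy, 62.5 as a free energy (harmonic, 1 atm), 60.3 as a free energy (low modes after Grimme, 1 M).

Now the second reaction. One molecule goes in, `C[C:3](=[O:6])/[C:2](O)=[C:10](/C)N`. C3 is a ketone carbon. It bears a methyl group and the doubly bonded O6. Next along the chain comes C2, with a hydroxyl group. C2 is doubly bonded to C10. C10 bears a methyl group and an amino group. The chain runs O6, C3, C2, C10, with a double bond at each end and a single bond in the middle.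

The product is `C[C:3]1=[C:2](O)[C:10](C)(N)[O:6]1`. A ring is there that was absent at the start. It has four members: O6, C3, C2 and C10. I go bond by bond again. C10-O6 forms. Nothing on my list breaks. C3-O6 drops to a single bond. C2-C3 rises to a double bond. C2-C10 drops to a single bond. C10 ends with four single bonds: to its methyl group, its amino group, C2 and O6. The hydroxyl group stays on C2 and the methyl group stays on C3. At the transition state the reacting atoms form a ring of four. I call it the ring closure. Now its barrier.

The second reaction's barrier in kcal/mol: electronic energy 46.1; with zero-point energy 45.4; enthalpy 45.0; free energy (harmonic, 1 atm) 46.0; free energy (low modes after Grimme, 1 M) 45.8. From 1 atm to 1 M: the first reaction's free-energy barrier, in which two molecules become one saddle point, falls by 1.9 kcal/mol at 298.15 K (RT ln 24.46); the second reaction's, in which one species goes in, stays as it is. The low modes' treatment after Grimme moves the first reaction's barrier by about -0.2 and the second's by about -0.2 kcal/mol in the last step, apart from the standard state.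

Now the two side by side, read off the drawings. Both pass through a ring of four reacting atoms. Both make a new bond between a carbon and an oxygen. Both turn a carbonyl double bond into a single bond. Both carry amino groups that keep their places. Much else differs. The insertion breaks a bond; the ring closure breaks none. The insertion ends in an open chain; the ring closure ends in a ring. The insertion has no bond between two carbons anywhere; the ring closure shifts a double bond between carbons. Methyl groups and a hydroxyl group appear in the ring closure alone. Counting what goes in, I note that two molecules go into the first reaction, one into the second reaction; in neither is a hydrogen among the atoms whose bonds form or break.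

For the insertion and the ring closure the calculation finds that going from enthalpy to free energy (harmonic, 1 atm) moves the first reaction's barrier by +14.4 and the second reaction's by +1.0 kcal/mol: the first reaction's step is the higher by 13.4 kcal/mol. In the insertion two molecules become one structure when O9-C11 and C1-O5 form. Of the first reaction's step of +14.4 kcal/mol from enthalpy to free energy (harmonic, 1 atm), translation gives +10.7, rotation +4.7, the vibrations -1.0 kcal/mol. In the ring closure one molecule stays one while C10-O6 forms. Of the second reaction's step of +1.0 kcal/mol from enthalpy to free energy (harmonic, 1 atm), translation gives 0.0, rotation 0.0, the vibrations +1.0 kcal/mol. With both splits in view, of the two steps from enthalpy to free energy, the motion of whole molecules (translation and rotation) gives +15.4 in the first reaction and 0.0 kcal/mol in the second reaction: in the first reaction the vibrations give back a part of what the lost motion costs. The step from enthalpy to free energy is the higher for the reaction from two molecules, as in 100 of 100 pairs of this kind. Where two molecules must meet, the saddle point has less freedom of motion than the separate molecules; the entropy lost, times the temperature, adds to the free-energy barrier. Next I put the insertion beside the ring closure again: zero-point energy shifts the second reaction's barrier by -0.7 and the first reaction's by +2.1 kcal/mol; 2.8 kcal/mol lies between the two steps, and the lower one is the second reaction's. For the insertion of isocyanic acid and the closure of the four-membered ring, the computed result is that the first reaction's barrier is the higher in both: by 1.4 kcal/mol in electronic energy and by 14.5 kcal/mol in free energy (low modes after Grimme, 1 M), a gap wider by 13.1 kcal/mol.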